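`C[N:1]1C[C@@H:9]([C:4](=O)O)[C:5]1=O`

The bonds to make and break lie among N1, C4, C5 and C9 of this reaction: `C[N:1]1C[C@@H:9]([C:4](=O)O)[C:5]1=O>>C[N:1](C[CH:9]=[C:5]=O)[C:4](=O)O`. A carbon-nitrogen bond forms, a carbon-carbon bond breaks, a carbon-nitrogen bond breaks and a carbon-carbon single bond becomes a double bond: this pattern the step shares with the other members of its class, steps that start from one molecule, all from two public data sets, all recomputed alike. Membership goes by the changing bonds and by which of them share an atom, not by what else the molecule bears; the largest member has 10 non-hydrogen atoms.

N1-C4 forms, C9-C4 breaks, N1-C5 breaks and C9-C5 rises to a double bond. The reactant is a beta-lactam, a cyclic amide whose ring holds four atoms: N1, a methylene carbon, C9 and C5. N1 is the amide nitrogen; it bears a methyl group and is joined to the carbonyl carbon C5. C9 is a stereocentre that bears one hydrogen and a carboxylic acid group, and C4 is the carbon of that acid group, standing outside the ring. N1 and C4 share no bond in the reactant. At the saddle point the reacting atoms N1, C4, C9 and C5 form a ring of four atoms. The product is an open chain with no ring at all. N1 now bears C4, and with it a carbamic acid group. C9 and C5 now form the carbon-carbon double bond of a ketene, with C9 as its end on the methylene side and the oxygen on C5, and C9 is a stereocentre no more.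

Geometries from B3LYP-D3(BJ)/def2-SVP; on them electronic energies in the gas phase, barriers from the minimum at the reactant end of the path. Between M06-2X/def2-TZVP and ωB97M-V/def2-TZVP this step's barrier moves by +0.5 kcal/mol: from 73.2 kcal/mol to 73.7 kcal/mol. For that change the class's median is +0.1 kcal/mol over 419 steps computed alike; eight of ten lie between -1.2 kcal/mol and +1.2 kcal/mol; this step lies inside that span. The class's median move is small, +0.1 kcal/mol, so it is the allowance that counts; for a next step computed alike expect the barrier at ωB97M-V/def2-TZVP within 1.3 kcal/mol of its barrier at M06-2X/def2-TZVP plus the class's median: of the steps counted, eight of ten or more bear that out. With nothing added this step's barriers at M06-2X/def2-TZVP and at ωB97M-V/def2-TZVP lie 0.5 kcal/mol apart; with the median added the sum reads 73.3 kcal/mol and misses by 0.4 kcal/mol: within the allowance. This step belongs to the 419 steps counted.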